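Before anything is assumed, what do the drawn structures say? The reaction is `C[C:9]#[CH:5].N/[N:7]=[CH:4]\[CH3:3]>>C[C:9](=[CH2:5])[N:7](N)[CH:4]=[CH2:3]`. On the left stand two partners. In `[CH:5]#[C:9]C`, C9 is the internal alkyne carbon and carries the methyl group, while C5 is the terminal carbon and carries one hydrogen. In `[CH3:3]/[CH:4]=[N:7]\N`, N7 carries an amino group and is double-bonded to C4. C4 in turn carries the methyl carbon C3, and H3 is one of the hydrogens of that methyl group.

Which bonds have to change? Two bonds form, C5-H3 and N7-C9, and one breaks, C3-H3. C4-C3 rises to a double bond and N7-C4 drops to a single bond. C9-C5 is drawn triple on the left and double on the right. On the right, N7 carries three groups: the amino group, C4 with its new double bond to C3, and C9. The reacting atoms C3, H3, C5, C9, N7 and C4 form a ring of six atoms at the transition state.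

What could be foreseen from this alone? The forecaster reasoned that an unactivated alkyne and a hydrogen on an unactivated methyl group should make the step demanding, though it was mistaken in calling that methyl group unactivated, since C3 is α to the N7-C4 double bond. It reasoned that the lone pair on N7 should still start the addition more easily than a carbon-carbon pi bond would. The forecaster expected the N7-C9 bond to advance first and the hydrogen transfer to come afterwards. It expected C3-H3 to change earlier than C5-H3. The transition state should lie near the middle of the path. The path should then run in two stages, nitrogen attack and then hydrogen delivery.

Those are claims, and each needs a number. The first thing to know is how high the step stands. Unless something else is named, an energy here is an electronic energy at B3LYP-D3(BJ)/def2-SVP in the gas phase, and a barrier is counted from the complex of the two partners. What does the top of the path cost? The calculation gives a barrier of 41.7 kcal/mol in electronic energy above the complex of the two partners at B3LYP-D3(BJ)/def2-SVP in the gas phase. Beside it stands a barrier of 49.3 kcal/mol in electronic energy above the complex of the two partners at ωB97M-V/def2-TZVP//B3LYP-D3(BJ)/def2-SVP in the gas phase. The blind forecast of 30.0 kcal/mol for the barrier in electronic energy above the complex of the two partners at B3LYP-D3(BJ)/def2-SVP in the gas phase was 11.7 kcal/mol too low.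

The next thing to know is where the top lies and how the bonds move, and for that each bond needs a yardstick. The bond orders are of Wiberg's kind, in the IAO basis. Where on the path does the saddle point sit? The transition state comes at 27% of the stretch of the path in which the bonds change. The location of the saddle point: the blind forecast that the transition state would be central holds: judged by how far the bond changes have come, the transition state is central. A location is one figure, and the bonds at that place still have to be compared. Set N7-C9 beside the two bonds to H3: at the transition state, N7-C9 is less advanced than C5-H3, and at the transition state, N7-C9 is less advanced than C3-H3.

Do the bonds then change together, or one after the other? Along the path C5-H3 changes before N7-C9, and along the path N7-C9 lags behind C3-H3. How far apart do the changes lie along the stretch? C3-H3 is half changed at 24% of the stretch of the path in which the bonds change; C5-H3 is half changed at 25% of that stretch; N7-C9 is half changed at 47% of that stretch. The forecast that N7-C9 would advance before the hydrogen transfer does not hold. The blind forecast that C3-H3 would change before C5-H3 along the path stays open: the calculation does not settle it. Taking the whole course of the bonds, the forecast that the path would run in two stages does not hold: along the path the bonds change in one stage.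

The molecule itself still has to be looked at. Which carbon is H3 bound to in the stretch beyond the saddle point, and how close is N7 to C9? 50% into the stretch of the path in which the bonds change, the electronic energy at B3LYP-D3(BJ)/def2-SVP in the gas phase stands at 30.3 kcal/mol above the complex of the two partners; C5-H3 is 1.12 Å long (bond order 0.84), N7-C9 is 2.08 Å long (0.57), C3-H3 is 1.92 Å long (0.08). One more look at the same three distances is needed, at the close of the stretch. 100% into that stretch the energy stands at -7.9 kcal/mol; C5-H3 is 1.10 Å long (bond order 0.94), N7-C9 is 1.50 Å long (0.95), C3-H3 is 2.38 Å long (0.01). The point at 100% of that stretch is not the path's end: its energy stands 18.1 kcal/mol above the minimum at the product end of the path. The step carries a -26.0 kcal/mol reaction energy in electronic energy between the minima at the two ends of the path at B3LYP-D3(BJ)/def2-SVP in the gas phase.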